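What sits on and next to the reacting atoms? The drawing shows them: `C[CH2:5][OH:9].Clc1ccc([N:2]=[CH2:8])cc1>>C[CH:5]=[O:9].Clc1ccc([NH:2][CH3:8])cc1`.

As drawn, from left to right, this step is an uncatalysed transfer of two hydrogens from an alcohol to an imine.

What does the alcohol bring? It is ethanol. Its C5 carries a methyl group, one further hydrogen, H5 and O9, and O9 carries H9.

What does the imine bring? Its C8 is a methylene end with a double bond to N2. N2 carries a benzene ring, and a chlorine stands para to N2 on that ring.

Which bonds change? H5 passes from C5 to C8: H5-C5 breaks and H5-C8 forms. H9 passes from O9 to N2: O9-H9 breaks and H9-N2 forms. C5-O9 rises to a double bond, and C8-N2 drops to a single bond.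

What stands on the right of the arrow? C5 and O9 make up the carbonyl group of acetaldehyde, with the methyl group on C5. C8 has become a methyl group on N2, and N2, bearing H9 and the chlorophenyl ring, is the nitrogen of a secondary amine.

The zero of every barrier is the separated molecules; the structures are the gas-phase ones throughout, and a solvent model is laid on them in single-point calculations; barriers are told in electronic energy, at B3LYP-D3(BJ)/def2-SVP.

For this step the calculation gives a barrier of 15.9 kcal/mol in the gas phase and of 17.6 kcal/mol in a conductor-like polarizable continuum model of acetonitrile; that makes a shift of +1.7 kcal/mol.

With 167 steps of this class counted, a median shift of +1.3 kcal/mol is found, and a span of +0.6 kcal/mol to +1.9 kcal/mol for eight of ten; this step, itself counted, lies within that span.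

Where a further step of this class comes in, the barrier in the conductor-like model of acetonitrile is estimated as the one in the gas phase plus 1.3 kcal/mol; that estimate has a margin of 0.7 kcal/mol, the span's greatest distance from the median; the margin is as wide as the shift scatters in the class and says nothing of a model's accuracy; at 0.7 kcal/mol the margin is over half of the median's 1.3 kcal/mol: the rule says which way the barrier shifts rather than how far.

This step's barrier by the rule is 15.9 kcal/mol plus 1.3 kcal/mol, which is 17.2 kcal/mol, while the conductor-like model of acetonitrile gives 17.6 kcal/mol, a distance of 0.4 kcal/mol, inside the margin; with nothing added the gap would be 1.7 kcal/mol. On the same geometries the more reliable ωB97M-V/def2-TZVP gives this step a gas-phase barrier of 27.2 kcal/mol.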